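What sits on the reacting atoms of `C[C:4]#[N+:6][CH2-:8].C[C:2]#[C:9]c1ccccc1F>>C[C:4]1=[N:6][CH2:8][C:9](c2ccccc2F)=[C:2]1C`? In the nitrile ylide `[CH2-:8][N+:6]#[C:4]C`, C4 carries a methyl group and is triply bonded to N6, which bears the formal positive charge. N6 is joined to C8, a methylene end with the formal negative charge. In the alkyne `C[C:2]#[C:9]c1ccccc1F`, C2 carries a methyl group and C9 carries a phenyl ring with fluorine on the carbon ortho to the alkyne.

The step drawn here, read from left to right, is a 1,3-dipolar cycloaddition of a nitrile ylide to an alkyne.

Which bonds change between these atoms? Two bonds form: C4-C2 joins the two methyl-bearing carbons, and C8-C9 joins the methylene end to the aryl-bearing alkyne carbon. C2-C9 drops to a double bond, and the carbon-nitrogen triple bond of the ylide is drawn double in the product.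

What is new in the product? The product `C[C:4]1=[N:6][CH2:8][C:9](c2ccccc2F)=[C:2]1C` is a neutral five-membered ring of C4, N6, C8, C9 and C2. N6 now bears no formal charge, and C8 is a ring methylene.

Gas phase, electronic energies, barriers from the separated molecules; the geometries come from B3LYP-D3(BJ)/def2-SVP.

This step's barrier reads 9.2 kcal/mol at M06-2X/def2-TZVP and 8.9 kcal/mol at ωB97M-V/def2-TZVP, a move by -0.3 kcal/mol. Among the 143 steps of its class computed alike the median move is -0.4 kcal/mol; between -0.7 kcal/mol and 0.0 kcal/mol lie eight of ten: this step lies inside that span. A small median move, -0.4 kcal/mol: the allowance is what to mind; for a next step computed alike expect the barrier at ωB97M-V/def2-TZVP within 0.4 kcal/mol of its barrier at M06-2X/def2-TZVP plus the class's median: eight of ten or more of the counted steps lay inside. Left as it stands, this step's 9.2 kcal/mol at M06-2X/def2-TZVP lies 0.3 kcal/mol from its barrier at ωB97M-V/def2-TZVP; with the median added the sum reads 8.8 kcal/mol and misses by 0.1 kcal/mol: within the allowance. This step is itself among the 143 steps counted.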